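`CC(C)[C:6](C)=[C:8]=O.CC(C)[CH:5]=[O:2]`

Two bonds form here, C6-C5 and C8-O2. C6-C8 drops to a single bond, and C5-O2 drops to a single bond. Whole step, isopropyl case: `CC(C)[C:6](C)=[C:8]=O.CC(C)[CH:5]=[O:2]>>CC(C)[C@:6]1(C)[C:8](=O)[O:2][C@@H:5]1C(C)C`. So `C[C:6](=[C:8]=O)C(C)C` brings in C6 and C8, and `CC(C)[CH:5]=[O:2]` brings in C5 and O2. Note for later: C6 carries a methyl group and an isopropyl group, and both stay on it through the step. C8 keeps its own oxygen as the carbonyl oxygen of the ester group in the product. Drawn out, the product `CC(C)[C@H]1OC(=O)[C@@]1(C)C(C)C` has a four-membered ring.

The one change: `CC(C)[CH:5]=[O:2]` is swapped for `COC[CH:5]=[O:2]`, and the product becomes `COC[C@H:5]1[O:2][C:8](=O)[C@@:6]1(C)C(C)C`. `C[C:6](=[C:8]=O)C(C)C` stays as it was. The group that varies stands on C5, an atom of the new bond C6-C5. In the isopropyl member, C5 holds a carbon bearing two methyl groups. In the methoxymethyl member, C5 holds a methylene carbon bearing the methoxy oxygen.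

Open points. How high is the barrier with each group? How far has each new bond come at each transition state? What charge sits on C5 and on its carbonyl partner O2?

Convention for these notes: barriers are counted from the separated molecules; unless something else is named they are given in electronic energy, in the gas phase, at ωB97M-V/def2-TZVP//B3LYP-D3(BJ)/def2-SVP. In the calculation, going from the isopropyl member to the methoxymethyl member lowers the barrier in electronic energy above the separated molecules at ωB97M-V/def2-TZVP//B3LYP-D3(BJ)/def2-SVP in the gas phase by 1.3 kcal/mol, from 27.2 kcal/mol to 25.9 kcal/mol. Alongside it, the barrier in electronic energy above the separated molecules at B3LYP-D3(BJ)/def2-SVP in the gas phase for the isopropyl member, 22.9 kcal/mol, and that for the methoxymethyl member, 22.2 kcal/mol, are about the same.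

Now the two transition states, and by bond order is meant the Wiberg bond order in the IAO basis, by charge the IAO charge, at B3LYP-D3(BJ)/def2-SVP. Start at the atom that carries the change, with the bond it has to make. In the computed structures, the share of its change in bond order that C6-C5 has made at the transition state of the isopropyl member, 28%, is smaller than that at the transition state of the methoxymethyl member, 35%. Then the other new bond, the one that closes the ring on the oxygen side: the share of its change in bond order that C8-O2 has made at the transition state of the methoxymethyl member, 32%, is smaller than that at the transition state of the isopropyl member, 47%. Looking inside the methoxymethyl member alone, C6-C5 and C8-O2 are about equally far along at the transition state of the methoxymethyl member. For the position along the path, the transition state is early in both members.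

Then the end of the step, with the ring closed: as computed, the reaction energy in electronic energy between the separate, relaxed molecules of the two sides at ωB97M-V/def2-TZVP//B3LYP-D3(BJ)/def2-SVP in the gas phase for the isopropyl member, -33.1 kcal/mol, is higher than that for the methoxymethyl member, -37.2 kcal/mol.

Charges next, going round the reacting atoms and starting at the substituted one: the charge on C5 at the transition state of the isopropyl member, 0.22 e, and that at the transition state of the methoxymethyl member, 0.21 e, are about the same. C6, the other end of that new bond, has -0.14 e on C6 at the transition state of the isopropyl member and -0.12 e on C6 at the transition state of the methoxymethyl member. Over at the carbon that takes up the oxygen, the charge on C8 at the transition state of the isopropyl member, 0.42 e, is more negative than that at the transition state of the methoxymethyl member, 0.46 e. That leaves the oxygen itself, the atom that began as the carbonyl partner of C5: the charge on O2 at the transition state of the methoxymethyl member, -0.47 e, is more negative than that at the transition state of the isopropyl member, -0.36 e.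

Does the charge on O2 go along with the barrier in this pair?

In this pair the lower barrier in electronic energy above the separated molecules at ωB97M-V/def2-TZVP//B3LYP-D3(BJ)/def2-SVP in the gas phase goes with the more negative charge on O2 at the transition state.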